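The task set is this: for the reaction `[CH:9]#[N+:8][NH-:7].COC(=O)c1ccc([C:4]#[CH:1])cc1>>COC(=O)c1ccc(-[c:4]2[nH:7][n:8][cH:9][cH:1]2)cc1`, follow the path from the reactant end to the product end and state where the transition state lies and how high its barrier stands. Start with what the drawing shows. In `[CH:9]#[N+:8][NH-:7]` the chain has three heavy atoms: C9 carries one hydrogen and is triply bonded to N8, N8 bears the formal positive charge, and N7 bears the formal negative charge and one hydrogen. In `COC(=O)c1ccc([C:4]#[CH:1])cc1` the triple bond joins C1 and C4. C1 is the terminal carbon with its hydrogen, and C4 carries the benzene ring, whose para position holds the ester group. That ring and the ester group stay as drawn on both sides: no bond to them forms or breaks.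

As drawn, from left to right, this step is a 1,3-dipolar cycloaddition of a nitrile imine to an alkyne.

Two bonds form, C9-C1 and N7-C4. The two ends of the chain each take one carbon of the triple bond, and C9, N8, N7, C4 and C1 close a ring of five atoms. In `COC(=O)c1ccc(-[c:4]2[cH:1][cH:9][n:8][nH:7]2)cc1` the benzene ring sits on C4, next to N7, and N7 keeps its hydrogen. C9 and C1 each keep theirs. In the product as drawn both formal charges are gone. The path runs in one stage.

Two conventions apply to all that comes. Energies are given in electronic energy at B3LYP-D3(BJ)/def2-SVP in the gas phase and a barrier is counted from the complex of the two partners, unless something else is named. The bond orders are of Wiberg's kind, in the IAO basis and the charges are IAO charges.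

The atoms to watch are the two pairs C9 with C1 and N7 with C4. 1% into the stretch of the path in which the bonds change, the electronic energy at B3LYP-D3(BJ)/def2-SVP in the gas phase stands at 8.1 kcal/mol above the complex of the two partners; C9-C1 is 2.57 Å long (bond order 0.09), N7-C4 is 2.68 Å long (0.06).

Where does the transition state lie? The transition state lies at 19% of the stretch of the path in which the bonds change. How high does it stand? The calculation gives a 10.9 kcal/mol barrier at B3LYP-D3(BJ)/def2-SVP in the gas phase, in electronic energy, above the complex of the two partners, alongside a 12.5 kcal/mol barrier at ωB97M-V/def2-TZVP//B3LYP-D3(BJ)/def2-SVP in the gas phase, in electronic energy, above the complex of the two partners. How far along are the two forming bonds there? At the transition state the two forming bonds stand, on average, at 15% of their change in bond order; under 40% counts as early and over 60% as late, so it is early; the per cent of the stretch measures something else, the place on the way. At the transition state the reacting atoms form a ring of five atoms.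

Then the same two bonds, C9-C1 and N7-C4, are the ones to read. 75% into the stretch of the path in which the bonds change, the electronic energy at B3LYP-D3(BJ)/def2-SVP in the gas phase stands at 52.1 kcal/mol below the complex of the two partners; C9-C1 is 1.50 Å long (bond order 1.13), N7-C4 is 1.89 Å long (0.83). The path goes on beyond the point at 75% of that stretch: the energy there is still 52.6 kcal/mol above the minimum at the product end of the path. The step has a -104.7 kcal/mol reaction energy at B3LYP-D3(BJ)/def2-SVP in the gas phase, in electronic energy, between the minima at the two ends of the path.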